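Two bonds have to break in `COC(=O)[C@:5]12C[C@H](F)[C@H:4]([CH:6]=[CH:9]1)[O:2][C:8]2=O>>COC(=O)[C:5]1=[CH:9][CH:6]=[CH:4][C@@H](F)C1.O=[C:8]=[O:2]`: C5-C8 and C4-O2. The step drawn here, read from left to right, is a retro-Diels-Alder loss of carbon dioxide from the bicyclic adduct of a 2-pyrone and an alkene. In the reactant, `COC(=O)[C@:5]12C[C@H](F)[C@H:4]([CH:6]=[CH:9]1)[O:2][C:8]2=O`, C5 and C4 are the bridgeheads, joined by three bridges of two atoms each. One bridge is the lactone, with the carbonyl carbon C8 on C5 and the ring oxygen O2 on C4. A second is the double bond between C9 and C6, with C9 on C5 and C6 on C4. The third is a methylene carbon on C5 and a fluorine-bearing carbon on C4. C5 carries the methyl ester group as its fourth substituent, and C4 carries a hydrogen. The atoms C8 and O2 leave as carbon dioxide, `O=[C:8]=[O:2]`, where O2-C8 rises to a double bond. The product ring, `COC(=O)[C:5]1=[CH:9][CH:6]=[CH:4][C@@H](F)C1`, is a six-membered carbocycle in which C5-C9 and C6-C4 rise to double bonds and C9-C6 drops to a single bond. C5 now carries the methyl ester group as a substituent on a double bond, and C4 is an alkene carbon next to the fluorine-bearing carbon. On geometries from B3LYP-D3(BJ)/def2-SVP throughout: electronic energies in the gas phase, with barriers from the reactant at its lowest located minimum. This step's barrier is 29.5 kcal/mol at B3LYP-D3(BJ)/def2-SVP and 27.0 kcal/mol at B3LYP-D3(BJ)/def2-TZVP: it moves by -2.5 kcal/mol. Its class, 244 steps computed alike, has a median of -2.4 kcal/mol for that change, with eight of ten from -3.0 kcal/mol to -1.9 kcal/mol: this step lies inside that span. For a next step of this class computed alike, add the class's median to its barrier at B3LYP-D3(BJ)/def2-SVP and allow 0.6 kcal/mol either way for the barrier at B3LYP-D3(BJ)/def2-TZVP: eight of ten or more of the counted steps lay inside. 2.5 kcal/mol is this step's miss with nothing added, 0.1 kcal/mol its miss with the median added (29.5 kcal/mol gives 27.1 kcal/mol, against 27.0 kcal/mol at B3LYP-D3(BJ)/def2-TZVP); the second is within the allowance. This step is not among the 244 steps counted. With the geometries unchanged, a better level, ωB97M-V/def2-TZVP, gives this step a barrier of 36.2 kcal/mol.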